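The question is which bonds change between which atoms in the step `[H]/N=[C:1](\[NH:7][C:8](=C)N)[N:3](C)C>>[H]/N=[C:1](\[NH-:7])[N+:3](C)(C)[C:8](=C)N`, and what the calculation gives for its barrier.

By its class are meant the steps of two public data sets, computed anew, that share its pattern of bonds formed, broken and changed in order between the same elements.

N3-C8 has to be made and N7-C8 has to be broken. The step starts from one molecule, the guanidine `[H]/N=[C:1](\[NH:7][C:8](=C)N)[N:3](C)C`. Its central carbon C1 carries three nitrogens: an imine nitrogen with its hydrogen, joined to C1 by a double bond, then N3 and N7. N3 is a tertiary amine nitrogen that bears two methyl groups and C1, and it has no hydrogen. N7 bears one hydrogen and links C1 to C8. C8 is the inner carbon of an aminovinyl group: it carries a methylene end through a carbon-carbon double bond, an amino group through a single bond, and N7. The aminovinyl group leaves N7 and lands on N3, and C1 stands between these two nitrogens. At the saddle point N3, C1, N7 and C8 form a ring of four atoms. N3-C1 and N7-C1 stand as single bonds in both drawn structures. N7 keeps its hydrogen, the amino group on C8 keeps both of its own, and the methyl groups stay on N3. New in the product `[H]/N=[C:1](\[NH-:7])[N+:3](C)(C)[C:8](=C)N` is the bond N3-C8: N3 bears four carbons and a formal positive charge, C8 bears N3 with its methylene end and amino group, and N7, bonded to C1 and one hydrogen, bears a formal negative charge.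

On geometries from B3LYP-D3(BJ)/def2-SVP throughout: electronic energies in the gas phase, with barriers from the minimum at the reactant end of the path.

This step's barrier is 64.4 kcal/mol at B3LYP/def2-SVP and 62.9 kcal/mol at B3LYP-D3(BJ)/def2-SVP: it moves by -1.5 kcal/mol.

In its class, 59 steps computed alike, the same change comes to +0.3 kcal/mol in the median and to between -0.6 kcal/mol and +0.7 kcal/mol in eight of ten: this step lies under the lower end of that span.

Between B3LYP/def2-SVP and B3LYP-D3(BJ)/def2-SVP the class's median move is small, +0.3 kcal/mol: on a next step of this class computed alike it is the allowance that counts: 0.9 kcal/mol around the barrier at B3LYP/def2-SVP with the median added, as in eight of ten or more of these steps.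

This step's own sum, 64.7 kcal/mol, misses its barrier at B3LYP-D3(BJ)/def2-SVP by 1.8 kcal/mol: more than the allowance; with nothing added the two barriers lie 1.5 kcal/mol apart; this step is one of the 59 steps counted.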